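`C=C[C:5]#[N+:8][O-:2].C1C[C:7](=[O:4])C1`

A vinyl group sits on C5 and two ring methylene groups sit on C7 in `C=C[C:5]#[N+:8][O-:2].C1C[C:7](=[O:4])C1>>C=C[C:5]1=[N:8][O:2][C:7]2(CCC2)[O:4]1`.

The step drawn here, read from left to right, is a 1,3-dipolar cycloaddition of a nitrile oxide to a carbonyl group.

What are the two molecules on the left? In `C=C[C:5]#[N+:8][O-:2]`, the nitrile oxide, C5 is triple-bonded to N8. N8 carries a formal positive charge, and O2, singly bonded to N8, carries a formal negative charge. The partner, `[O:4]=[C:7]1CCC1`, is cyclobutanone, a ring of four carbons in which C7 is double-bonded to O4.

What stands on the right? There is one molecule, `C=C[C:5]1=[N:8][O:2][C:7]2(CCC2)[O:4]1`, with no formal charges. Its new ring has five atoms, running C5, N8, O2, C7, O4. C7 belongs to this ring and to the ring of four carbons, and it now bears two oxygens, O2 and O4.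

Which bonds are new? Two bonds form: C5-O4 joins the nitrile carbon to the carbonyl oxygen, and O2-C7 joins the oxide oxygen to the carbonyl carbon.

Which bonds are gone? No link between two atoms is lost outright. C5-N8, drawn triple on the left, is drawn double on the right, and O4-C7 drops to a single bond.

Each reaction energy is taken between the separate, relaxed molecules of the two sides; the comparison is of electronic energies in the gas phase; one set of geometries, optimised at B3LYP-D3(BJ)/def2-SVP, serves both levels.

At B3LYP-D3(BJ)/def2-SVP this step's reaction energy is -32.6 kcal/mol; at ωB97M-V/def2-TZVP it is -39.8 kcal/mol; the shift is -7.2 kcal/mol.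

In this class, with 73 steps counted, the same change of level shifts the reaction energy by -7.9 kcal/mol in the median, by -9.0 kcal/mol to -6.8 kcal/mol in eight of ten; among those counted, this step lies inside that span.

For a further step of this class, the reaction energy at ωB97M-V/def2-TZVP is estimated as the one at B3LYP-D3(BJ)/def2-SVP less 7.9 kcal/mol, with a margin of 1.1 kcal/mol, that span's farthest reach from its median; such a margin covers the move from one level to the other and says nothing of the error left at the second.

For this step the rule yields -32.6 kcal/mol less 7.9 kcal/mol, that is -40.5 kcal/mol; at ωB97M-V/def2-TZVP the calculation gives -39.8 kcal/mol; the two values lie 0.7 kcal/mol apart, inside the margin.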